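How high is the barrier when the saturated ring bearing the amide nitrogen folds? The structure is `C1([O:3][C@H:8]2[CH2:7][CH2:5][C@@H:1]([CH2:2][CH2:4]2)[N:6](c2cc(C#CC(C)(C)C)sc2C(=O)O)C(=O)[C@H]2CC[C@@H](CC2)C)COC1`. The motion is a cyclohexane ring leaving its chair. The moving ring runs C1-C5-C7-C8-C4-C2, and its substituted carbons, C1 and C8, lie opposite each other. Between them, C2-C4 forms one pair of ring methylene groups and C5-C7 the other. C1 carries N6, the nitrogen of a tertiary amide. That nitrogen also bears a thiophene ring, which holds a carboxylic acid and a tert-butyl alkyne, and an acyl group built on a methylcyclohexane ring. C8 carries O3, an ether oxygen joined to an oxetane ring. The thiophene, the oxetane and the methylcyclohexane ring all lie outside the moving part. The origin of both energies and geometries is OrbMol v2 (a neural network potential). The drawing leaves questions open. Which positions do N6 and O3 take in the chair? What form does the ring reach after it leaves the chair? How far above the start does the end lie? N6 on C1 is equatorial and O3 on C8 is equatorial in the starting chair. From the chair the ring passes to a boat-like form. The ring's puckering amplitude reads 0.58 Å at the top, against 0.59 Å in the chair and 0.76 Å in the boat-like form. Counting starts at the first minimum, with gas-phase electronic energy, save where noted. Leaving the chair costs a barrier of 8.3 kcal/mol in electronic energy. The barrier belongs to a single initial conformer. Its counterpart for the same step is a free energy barrier of 8.7 kcal/mol at 298 K (Grimme's treatment of low modes). The potential was built to copy ωB97M-V/def2-TZVPD. The second minimum sits 4.9 kcal/mol above the first in electronic energy. In free energy at 298 K the end lies at 4.8 kcal/mol against the start. The boat-like form reaches the same top with a barrier of 3.4 kcal/mol in electronic energy for the way back. The step ends short of the other chair, which was left out.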